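A: The forecaster saw only the structures: `c12C(O[C@@H](Cc1cc(c([CH:10]=[O:11])c2O)O)C)=O.C1CC[N:2]([C:6]2CCOC[CH:8]=2)[C@@H]1[C:1]([OH:9])=O>>Oc1c(c(c2c(C[C@@H](C)OC2=O)c1)O)[C@H:10]([OH:11])[C@H:8]1/[C:6](CCOC1)=[N+:2]1\CCC[C@H]1[C:1]([O-:9])=O`. It reasoned that the enamine carbon C8 should attack the aldehyde carbon C10, and that the acid should hand H9 to O11 in a compact ring.

B: The drawing shows an addition of a proline enamine to an aldehyde. What did it make of the proton?

A: The forecaster argued that in the gas phase nothing outside the pair would stabilise the charge separation. It expected an unprotonated alkoxide beside an iminium to be too costly, so the proton should be roughly shared at the transition state.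

B: And the two hydroxyl groups beside the aldehyde?

A: The forecaster reasoned that one of them would make a weak contact to O11 and could absorb negative charge there. That contact should make O11 a slightly weaker acceptor for H9. It concluded that H9 would be strongly stretched from O9 and slightly closer to O9 than to O11.

B: And the barrier?

A: The forecaster judged that conjugation with the ring would make this aldehyde a poor electrophile and raise the barrier, and that the contact to O11 should give some of that back. Tightening into the cyclic arrangement was expected to add a small entropy penalty.

B: What does the calculation give?

A: The neural network potential OrbMol v2 yielded both geometries and energies. Barriers count from the two partners' complex, as gas-phase free energy (Grimme's treatment of low modes, at 298 K and 1 atm). The step carries a 15.0 kcal/mol barrier. The blind forecast of 16.0 kcal/mol for the barrier lay 1.0 kcal/mol too high. The start is one located arrangement of the partners, in one conformer, which need not be the lowest.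

B: And the product side of the step?

A: It comes with a 7.3 kcal/mol reaction energy, between the two end minima. In the drawn product, C10 bears O11 as a hydroxyl group, N2 carries the positive charge and O9 the negative one.

B: Then the bonds. C10-C8 forms, O11-H9 forms and H9-O9 breaks. What about the carbon-carbon bond?

A: Bond orders are Wiberg's, taken from GFN2-xTB. The saddle point has a C10-C8 distance of 1.98 Å in the transition state and a bond order of 0.43 for C10-C8. Beside it stands a C10-C8 distance of 1.58 Å in the path's last minimum.

B: And the bonds around it, in the enamine and the aldehyde?

A: The saddle point holds a bond order of 1.33 for C6-C8 at the transition state, a bond order of 1.38 for N2-C6 and a bond order of 1.36 for C10-O11. The carboxyl carbon shows a bond order of 1.23 for O9-C1.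

B: Now the proton. Which oxygen holds H9 closer?

A: H9-O9 in the transition state, 1.02 Å, is shorter than O11-H9, 1.53 Å.

B: Take the O11 side.

A: There a bond order of 0.14 for O11-H9 at the transition state goes with O11-H9 of length 1.53 Å at the saddle. The guess of 1.26 Å for O11-H9 lay 0.27 Å too short.

B: And the O9 side?

A: The reactant has H9-O9 measuring 0.98 Å at the path's start. At the transition state stand a bond order of 0.70 for H9-O9 in the transition structure and an H9-O9 distance of 1.02 Å at the transition state. The guess of 1.18 Å for H9-O9 came out 0.16 Å too long. The potential was trained to match ωB97M-V with def2-TZVPD. The energy of the saddle point was lowered by three tenths of a kcal/mol, a shift fitted to DFT on steps of this kind. Not drawn is a hydrogen bond at all three points, from a hydroxyl hydrogen of the substrate to O11.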